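`CO[C:1](=[CH2:7])[O:5][CH2:3][C:9](C(=O)N(C)C)=[CH2:6]>>CO[C:1]([CH2:7][CH2:6][C:9](C(=O)N(C)C)=[CH2:3])=[O:5]`

Which carbon of the allyl unit that bears the dimethylamide group is most negative at the transition state of the three places?

As drawn, the reactant `CO[C:1](=[CH2:7])[O:5][CH2:3][C:9](C(=O)N(C)C)=[CH2:6]` is a ketene acetal: one oxygen holds a methyl group, the other an allyl group with a dimethylamide on its middle carbon. The product `CO[C:1]([CH2:7][CH2:6][C:9](C(=O)N(C)C)=[CH2:3])=[O:5]` is a methyl ester joined through two methylene groups to the amide-bearing alkene. C7-C6 forms and O5-C3 breaks, within a ring of six reacting atoms.

Reactant end of the path, transition state, product end: in that order, the labelled atoms' IAO charges, at B3LYP-D3(BJ)/def2-SVP, in e: C7 -0.45, -0.39, -0.29; C1 0.39, 0.45, 0.52; O5 -0.35, -0.40, -0.45; C3 -0.03, -0.07, -0.30; C9 -0.04, -0.16, -0.02; C6 -0.27, -0.21, -0.23.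

C9 is the middle carbon of the allyl unit, the one that holds the dimethylamide carbonyl and sits between C3 and C6; C9 is more negative at the transition state than at either end of the path: by 0.12 e than at the reactant end, by 0.14 e than at the product end.

Again reactant end, transition state, product end of the path: the Wiberg orders (IAO basis, at B3LYP-D3(BJ)/def2-SVP) of the bonds that change: C7-C6 0.00, 0.37, 1.00; O5-C3 0.94, 0.61, 0.00; C1-O5 1.02, 1.28, 1.80; C3-C9 1.00, 1.22, 1.91; C7-C1 1.76, 1.40, 0.97; C9-C6 1.92, 1.47, 1.01.

Over the bonds that form or break (C7-C6 and O5-C3), and not over those that only change their order, the synchronicity at the transition state comes to 0.97; at 1 all of them would have gone through the same share of their change in bond order.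

C9 keeps its bond to the amide carbonyl throughout, and the two changing bonds at this atom are the ones within the allyl unit. The Wiberg orders of an atom's own changing bonds, summed at the reactant end of the path, then at the transition state, then at the product end: C9 (C3-C9 and C9-C6): 2.92, 2.69, 2.92, with its lowest value at the transition state.

Lowest at the transition state, by 0.10 or more against both ends, in 95, neither lowest nor highest by that much in 5, highest in 0: that is how the sum of the orders of an atom's changing bonds stands in every 100 labelled atoms, in the steps computed for this set as this one was, that have two or more such bonds and are more negative at the transition state than at either end of the path; C9 is among the 95 with the lowest sum at the transition state.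

For the passage from the allyl ketene acetal to the methyl ester through the boat-shaped ring of reacting atoms, the calculation gives a barrier of 24.3 kcal/mol in electronic energy above the reactant at its lowest located minimum at ωB97M-V/def2-TZVP//B3LYP-D3(BJ)/def2-SVP in the gas phase.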